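Which bonds change when this allylic azide rearranges, and what barrier does the calculation give for the step?

In the reactant `CC(C)(C)O/[CH:9]=[CH:8]\[CH2:6][N:3]=[N+:5]=[N-:7]`, C9 carries a tert-butoxy group through its oxygen, along with one hydrogen, and a double bond joins it to C8. C8 carries one hydrogen and is joined to the methylene carbon C6, and C6 bears the azide group through N3, with N5 in the middle of the chain and N7 at its end. The product is `CC(C)(C)O[C@H:9]([CH:8]=[CH2:6])[N:7]=[N+:5]=[N-:3]`. The step drawn here, read from left to right, is a [3,3]-sigmatropic shift of an allylic azide (Winstein rearrangement).

The new bond N7-C9 forms between the end nitrogen of the azide and the carbon that bears the oxygen, and N3-C6 breaks. C6-C8 rises to a double bond, and C8-C9 drops to a single bond. C9 now bears a hydrogen, the tert-butoxy group, the azide group through N7 and a vinyl group that ends in C6, and it is a stereocentre in the drawing. N3 now stands at the free end of the azide chain and has the formal negative charge.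

Both barriers count from the reactant at its lowest located minimum, at B3LYP-D3(BJ)/def2-SVP in the gas phase, with geometries and harmonic frequencies of that level; in this class one molecule passes through the saddle point. The zero-point energy is the vibrational energy left at absolute zero; the saddle point's share less the starting point's is added to the electronic barrier. In electronic energy the barrier is 22.5 kcal/mol, with zero-point energy 21.1 kcal/mol: this step's correction comes to -1.4 kcal/mol. Among 141 steps of this class the correction runs from -1.6 kcal/mol to -1.1 kcal/mol in four cases of five, with -1.3 kcal/mol as its median; the step told here lies inside that range. With 1.3 kcal/mol taken off, the electronic barrier met the barrier with zero-point energy within 0.3 kcal/mol in at least four of five counted steps; the same serves for a further step of the class. Here: 21.2 kcal/mol with the median correction, 21.1 kcal/mol by the calculation: 0.1 kcal/mol apart, inside the margin.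

How often such an estimate holds was counted on some computed cases of the class; for further cases it may hold less often.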